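The ring of atoms in which the bonds change has to be located in the reaction as drawn, `C/[CH:1]=[N+:2](/C)[O-:4].CCOC(=O)C[C:5]#[CH:9]>>CCOC(=O)C[C:5]1=[CH:9][C@@H:1](C)[N:2](C)[O:4]1`. At the transition state the reacting atoms form a ring of five atoms: C1, N2, O4, C5 and C9. As drawn, from left to right, this step is a 1,3-dipolar cycloaddition of a nitrone to an alkyne. What do the drawn structures themselves show? C1 carries a methyl group and a hydrogen, N2 carries a methyl group, and O4 stands on N2 with the negative charge. C5 carries the methylene group that leads to the ethyl ester, and C9 is the terminal alkyne carbon. Two bonds form, C1-C9 and O4-C5, while C1-N2 drops to a single bond and C5-C9 drops to a double bond.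

The structures leave two quantities open: how high is the barrier, and how much energy separates the two sides? Behind those stands a further question: how much of each number belongs to the level that produced it? The saddle point and the minima on both sides were optimised at B3LYP-D3(BJ)/def2-SVP, and every other level here is a single-point energy on those structures. What follows is electronic energy at B3LYP-D3(BJ)/def2-SVP in the gas phase, with each barrier counted from the separated molecules, wherever nothing else is named. The calculation gives a barrier of 5.4 kcal/mol at B3LYP-D3(BJ)/def2-SVP in the gas phase, in electronic energy, above the separated molecules. The overall step comes with a reaction energy of -51.3 kcal/mol at B3LYP-D3(BJ)/def2-SVP in the gas phase, in electronic energy, between the separate, relaxed molecules of the two sides.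

A sceptic asks next what another functional on the same basis set gives. That single point yields a barrier of 4.3 kcal/mol at PBE0-D3(BJ)/def2-SVP//B3LYP-D3(BJ)/def2-SVP in the gas phase, in electronic energy, above the separated molecules. For the overall step it has a reaction energy of -58.4 kcal/mol at PBE0-D3(BJ)/def2-SVP//B3LYP-D3(BJ)/def2-SVP in the gas phase, in electronic energy, between the separate, relaxed molecules of the two sides. In electronic energy in the gas phase, the change from B3LYP-D3(BJ)/def2-SVP to PBE0-D3(BJ)/def2-SVP//B3LYP-D3(BJ)/def2-SVP lowers the barrier, counted from the separated molecules, by 1.1 kcal/mol.

And with that functional kept, what does a change of basis set do? Here the calculation has a barrier of 9.6 kcal/mol at PBE0-D3(BJ)/def2-TZVP//B3LYP-D3(BJ)/def2-SVP in the gas phase, in electronic energy, above the separated molecules. The overall step now carries a reaction energy of -52.6 kcal/mol at PBE0-D3(BJ)/def2-TZVP//B3LYP-D3(BJ)/def2-SVP in the gas phase, in electronic energy, between the separate, relaxed molecules of the two sides. In electronic energy in the gas phase, the change from B3LYP-D3(BJ)/def2-SVP to PBE0-D3(BJ)/def2-TZVP//B3LYP-D3(BJ)/def2-SVP raises the barrier, counted from the separated molecules, by 4.2 kcal/mol.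

One more functional remains, on that same basis set: what does it give? This single point returns a barrier of 14.2 kcal/mol at ωB97X-D/def2-TZVP//B3LYP-D3(BJ)/def2-SVP in the gas phase, in electronic energy, above the separated molecules. For the overall step there stands a reaction energy of -49.3 kcal/mol at ωB97X-D/def2-TZVP//B3LYP-D3(BJ)/def2-SVP in the gas phase, in electronic energy, between the separate, relaxed molecules of the two sides. In electronic energy in the gas phase, the change from B3LYP-D3(BJ)/def2-SVP to ωB97X-D/def2-TZVP//B3LYP-D3(BJ)/def2-SVP raises the barrier, counted from the separated molecules, by 8.8 kcal/mol.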